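As drawn, `C=CC[N+:8](=[CH2:3])[O-:6].C/[CH:1]=[CH:7]/CO>>C=CC[N:8]1[CH2:3][C@@H:7](CO)[C@H:1](C)[O:6]1` places an allyl group on the nitrogen of one molecule, and a methyl group and a hydroxymethyl group on the two alkene carbons of the other. As drawn, from left to right, this step is a 1,3-dipolar cycloaddition of a nitrone to an alkene. The nitrone `C=CC[N+:8](=[CH2:3])[O-:6]` carries a formal positive charge on N8 and a formal negative charge on O6. N8 bears three substituents: the allyl group through its methylene carbon, the terminal oxygen O6 by a single bond, and the methylene carbon C3 by a double bond. C3 holds two hydrogens besides that double bond. The alkene `C/[CH:1]=[CH:7]/CO` has a trans double bond between C1 and C7: C1 bears the methyl group and one hydrogen, and C7 bears the hydroxymethyl group and one hydrogen. The hydroxyl group stands one carbon away from C7 and takes no part in the bond changes as drawn. The carbon-carbon double bond of the allyl group, one carbon away from N8, also stands unchanged on both sides of the reaction.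

Two bonds form. C3-C7 joins the methylene end of the nitrone to the alkene carbon with the hydroxymethyl group, and O6-C1 joins the oxygen to the alkene carbon with the methyl group. C3-N8 drops to a single bond, and C7-C1 drops to a single bond. At the saddle point in the calculation, the reacting atoms form a ring of five atoms, and the transition state is endo. The product `C=CC[N:8]1[CH2:3][C@@H:7](CO)[C@H:1](C)[O:6]1` holds a new ring that runs through N8, C3, C7, C1 and O6 and closes back on N8, with the formal charges on N8 and O6 gone. N8 keeps the allyl group, while C7 and C1 are now stereocentres, bearing the hydroxymethyl group and the methyl group respectively.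

Counted from the separated molecules: electronic energies, gas phase, geometries from B3LYP-D3(BJ)/def2-SVP throughout. 8.0 kcal/mol at B3LYP-D3(BJ)/def2-SVP, 14.0 kcal/mol at ωB97M-V/def2-TZVP: this step's barrier moves by +6.0 kcal/mol between the two. The 299 steps of its class computed alike show +5.3 kcal/mol in the median for that change, eight of ten between +4.1 kcal/mol and +6.8 kcal/mol: this step lies inside that span. Add the class's median to a barrier at B3LYP-D3(BJ)/def2-SVP: in eight of ten or more of these steps the sum lay within 1.5 kcal/mol of the barrier at ωB97M-V/def2-TZVP; on a next step of the class allow for as much. This step's own sum, 13.3 kcal/mol, misses its barrier at ωB97M-V/def2-TZVP by 0.7 kcal/mol: within the allowance; without the median added the miss is 6.0 kcal/mol; this step is itself among the 299 steps counted.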